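Which bonds have to be made and which given up in `C[c:7]1o[c:4](C)[cH:1][cH:5]1.CC/[CH:9]=[N:6]/C>>CC[C@H:9]1[C@@:7]2(C)O[C@:4](C)([CH:1]=[CH:5]2)[N:6]1C`? Two bonds form: C7-C9, from the methyl-bearing ring carbon C7 to the carbon C9 that carries the ethyl group, and C4-N6, from the other methyl-bearing ring carbon C4 to the nitrogen N6. C9-N6 drops to a single bond. In the five-membered ring, C7-C5 and C1-C4 drop to single bonds, and C5-C1 rises to a double bond. The step drawn here, read from left to right, is a hetero-Diels-Alder reaction of a diene with a heterodienophile.

The transition state is exo, and its reacting atoms form a ring of six atoms. The saddle point and the minima on both sides were optimised at B3LYP-D3(BJ)/def2-SVP, and every other level here is a single point on those geometries. What has to be known next? How high is the barrier at the level of the geometry? What does going to each other level do to it? And what does each level say of the energy between the two sides?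

What follows is electronic energy at B3LYP-D3(BJ)/def2-SVP in the gas phase, with each barrier counted from the separated molecules, wherever nothing else is named.

Three of the other levels share a functional and differ in basis set, so take them one after another. For the first of them, in electronic energy in the gas phase, the change from B3LYP-D3(BJ)/def2-SVP to M06-2X/6-31G(d)//B3LYP-D3(BJ)/def2-SVP moves the barrier, counted from the separated molecules, by 0.7 kcal/mol: the two values count as about the same. For the second, in electronic energy in the gas phase, the change from B3LYP-D3(BJ)/def2-SVP to M06-2X/6-311+G(d,p)//B3LYP-D3(BJ)/def2-SVP moves the barrier, counted from the separated molecules, by 0.6 kcal/mol: the two values count as about the same. For the third, in electronic energy in the gas phase, the change from B3LYP-D3(BJ)/def2-SVP to M06-2X/def2-TZVP//B3LYP-D3(BJ)/def2-SVP raises the barrier, counted from the separated molecules, by 3.2 kcal/mol. What of the two levels with a functional of their own? For one of them, in electronic energy in the gas phase, the change from B3LYP-D3(BJ)/def2-SVP to PBE0-D3(BJ)/def2-TZVP//B3LYP-D3(BJ)/def2-SVP moves the barrier, counted from the separated molecules, by 0.0 kcal/mol: the two values count as about the same. For the other, in electronic energy in the gas phase, the change from B3LYP-D3(BJ)/def2-SVP to ωB97M-V/def2-TZVP//B3LYP-D3(BJ)/def2-SVP raises the barrier, counted from the separated molecules, by 2.2 kcal/mol.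

Those are shifts; what are the heights themselves? The level of the geometry comes to a barrier of 25.2 kcal/mol at B3LYP-D3(BJ)/def2-SVP in the gas phase, in electronic energy, above the separated molecules. In the same sequence, the calculation then brings a barrier of 24.5 kcal/mol at M06-2X/6-31G(d)//B3LYP-D3(BJ)/def2-SVP in the gas phase, in electronic energy, above the separated molecules. Next stands a barrier of 25.8 kcal/mol at M06-2X/6-311+G(d,p)//B3LYP-D3(BJ)/def2-SVP in the gas phase, in electronic energy, above the separated molecules. The third basis set brings a barrier of 28.4 kcal/mol at M06-2X/def2-TZVP//B3LYP-D3(BJ)/def2-SVP in the gas phase, in electronic energy, above the separated molecules. The two remaining levels come to a barrier of 25.2 kcal/mol at PBE0-D3(BJ)/def2-TZVP//B3LYP-D3(BJ)/def2-SVP in the gas phase, in electronic energy, above the separated molecules and a barrier of 27.4 kcal/mol at ωB97M-V/def2-TZVP//B3LYP-D3(BJ)/def2-SVP in the gas phase, in electronic energy, above the separated molecules.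

One question is still open: how do the two sides of the step stand to each other? The level of the geometry has a reaction energy of 0.7 kcal/mol at B3LYP-D3(BJ)/def2-SVP in the gas phase, in electronic energy, between the separate, relaxed molecules of the two sides. The sequence goes on with a reaction energy of -4.9 kcal/mol at M06-2X/6-31G(d)//B3LYP-D3(BJ)/def2-SVP in the gas phase, in electronic energy, between the separate, relaxed molecules of the two sides. After it comes a reaction energy of -3.4 kcal/mol at M06-2X/6-311+G(d,p)//B3LYP-D3(BJ)/def2-SVP in the gas phase, in electronic energy, between the separate, relaxed molecules of the two sides. The third basis set brings a reaction energy of -0.6 kcal/mol at M06-2X/def2-TZVP//B3LYP-D3(BJ)/def2-SVP in the gas phase, in electronic energy, between the separate, relaxed molecules of the two sides. The two remaining levels come to a reaction energy of -3.1 kcal/mol at PBE0-D3(BJ)/def2-TZVP//B3LYP-D3(BJ)/def2-SVP in the gas phase, in electronic energy, between the separate, relaxed molecules of the two sides and a reaction energy of -4.0 kcal/mol at ωB97M-V/def2-TZVP//B3LYP-D3(BJ)/def2-SVP in the gas phase, in electronic energy, between the separate, relaxed molecules of the two sides.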